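`C=[C:7]([OH:6])/[CH:2]=[CH:3]/O`

C3-O6 has to be made and C7-O6 has to be broken in `C=[C:7]([OH:6])/[CH:2]=[CH:3]/O>>C=[C:7]=[CH:2][CH:3](O)[OH:6]`: what does this step do to its atoms, and how high is its barrier? In this step, as in every member of its class, a carbon-oxygen bond forms, a carbon-oxygen bond breaks, a carbon-carbon single bond becomes a double bond and a carbon-carbon double bond becomes a single bond; the members are steps that start from one molecule, all from two public data sets and recomputed here. Of a structure only the changing bonds, and which of them have an atom in common, decide on membership; 10 non-hydrogen atoms is the largest member's size. The reactant is an open chain of four carbons, a methylene end, C7, C2 and C3, with a diene in it and a hydroxyl group on each of two carbons. C7 carries the methylene end through a double bond, the hydroxyl oxygen O6, and a single bond to C2. C2 bears one hydrogen and is joined to C3 by a double bond. C3 bears one hydrogen and a second hydroxyl group, whose oxygen has no label. The group in transit is the hydroxyl group of O6, which moves with its hydrogen from C7 to C3, across C2. C3-O6 forms and C7-O6 breaks in the same step, while C3-C2 drops to a single bond and C7-C2 rises to a double bond. At the saddle point, O6, C7, C2 and C3 form a ring of four atoms. New in the product is an allene unit, with C7 doubly bonded to both the methylene carbon and C2, and a C3 that bears two hydroxyl groups and one hydrogen. Electronic energies in the gas phase, barriers from the minimum at the reactant end of the path; both levels on geometries from B3LYP-D3(BJ)/def2-SVP. Between B3LYP-D3(BJ)/def2-SVP and ωB97M-V/def2-TZVP this step's barrier moves by -0.9 kcal/mol: from 71.8 kcal/mol to 70.9 kcal/mol. Over 302 steps of the class, computed alike, that change has a median of +0.7 kcal/mol; its middle eight tenths run from -1.5 kcal/mol to +4.4 kcal/mol: this step lies inside that span. Here the allowance outweighs the class's median move, +0.7 kcal/mol; for a next step of this class computed alike, add the class's median to its barrier at B3LYP-D3(BJ)/def2-SVP and allow 3.7 kcal/mol either way for the barrier at ωB97M-V/def2-TZVP: the sum lay that near in eight of ten or more of the steps counted. With nothing added this step's barrier at B3LYP-D3(BJ)/def2-SVP lies 0.9 kcal/mol from the one at ωB97M-V/def2-TZVP; the class's median brings it to 72.5 kcal/mol, which is 1.6 kcal/mol off: within the allowance; here the barrier at B3LYP-D3(BJ)/def2-SVP taken as it is lies nearer than the sum. This step belongs to the 302 steps counted.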